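`C=C[C:1](C(=O)OC)=[N+:3]=[N-:7].COC(=O)OC[C:2]#[CH:8]`

Note to self: one saddle point, several levels.

C1 in `C=C[C:1](C(=O)OC)=[N+:3]=[N-:7]` carries a vinyl group and a methyl ester group, and it is bonded to the diazo nitrogens, N3 and then N7 at the end. In `COC(=O)OC[C:2]#[CH:8]` the alkyne end C8 bears a hydrogen, and C2 bears the methylene that links to the methyl carbonate. The whole step as drawn: `C=C[C:1](C(=O)OC)=[N+:3]=[N-:7].COC(=O)OC[C:2]#[CH:8]>>C=C[C@@:1]1(C(=O)OC)[N:3]=[N:7][CH:8]=[C:2]1COC(=O)OC`

The step drawn here, read from left to right, is a 1,3-dipolar cycloaddition of a diazo compound to an alkyne.

Reading the two sides against each other: two bonds form, C1-C2 and N7-C8. C1-N3 drops to a single bond, and C2-C8 is drawn triple on the left and double on the right. The product ring has five atoms: C1, N3, N7, C8 and C2. C1 keeps its vinyl and ester groups, C2 keeps its methylene arm, and C8 keeps its hydrogen.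

The saddle point and the minima on both sides were optimised at B3LYP-D3(BJ)/def2-SVP, and every other level here is a single point on those geometries. At the saddle point the reacting atoms form a ring of five atoms, and the arrangement is s-trans: the oxygen of the non-reacting carbonyl group on C1 is on the side of its bond to C1 away from the double bond C1-N3.

What is open? How high is the barrier at the geometry's own level, how exothermic is the step there, and how far do both numbers differ from level to level?

Here the level is B3LYP-D3(BJ)/def2-SVP in the gas phase, energies are told in electronic energy and a barrier is measured from the separated molecules, save where something else is named. The reference point for everything below is a barrier of 10.9 kcal/mol in electronic energy above the separated molecules at B3LYP-D3(BJ)/def2-SVP in the gas phase. The two ends of the step come with a -44.3 kcal/mol reaction energy in electronic energy between the separate, relaxed molecules of the two sides at B3LYP-D3(BJ)/def2-SVP in the gas phase.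

What does the dispersion term contribute? Strip it off the geometry's own level and the saddle point sits at a barrier of 20.9 kcal/mol in electronic energy above the separated molecules at B3LYP/def2-SVP//B3LYP-D3(BJ)/def2-SVP in the gas phase. The two ends of the step then carry a -34.7 kcal/mol reaction energy in electronic energy between the separate, relaxed molecules of the two sides at B3LYP/def2-SVP//B3LYP-D3(BJ)/def2-SVP in the gas phase. At B3LYP-D3(BJ)/def2-SVP, in electronic energy, the D3(BJ) dispersion term lowers the barrier, counted from the separated molecules, by 10.0 kcal/mol.

Now change the functional and keep the basis set. One single point returns a barrier of 10.7 kcal/mol in electronic energy above the separated molecules at PBE0-D3(BJ)/def2-SVP//B3LYP-D3(BJ)/def2-SVP in the gas phase. Its two ends come out with a -52.4 kcal/mol reaction energy in electronic energy between the separate, relaxed molecules of the two sides at PBE0-D3(BJ)/def2-SVP//B3LYP-D3(BJ)/def2-SVP in the gas phase. From B3LYP-D3(BJ)/def2-SVP to PBE0-D3(BJ)/def2-SVP//B3LYP-D3(BJ)/def2-SVP the barrier, counted from the separated molecules, moves by 0.2 kcal/mol: the two values count as about the same; both barriers are in electronic energy in the gas phase.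

A third functional on that basis set brings a barrier of 15.3 kcal/mol in electronic energy above the separated molecules at ωB97X-D/def2-SVP//B3LYP-D3(BJ)/def2-SVP in the gas phase. For the whole step it has a -50.4 kcal/mol reaction energy in electronic energy between the separate, relaxed molecules of the two sides at ωB97X-D/def2-SVP//B3LYP-D3(BJ)/def2-SVP in the gas phase. From B3LYP-D3(BJ)/def2-SVP to ωB97X-D/def2-SVP//B3LYP-D3(BJ)/def2-SVP the barrier, counted from the separated molecules, rises by 4.4 kcal/mol; both barriers are in electronic energy in the gas phase.

Next, that functional stays and the basis set changes. This single point returns a barrier of 20.2 kcal/mol in electronic energy above the separated molecules at ωB97X-D/def2-TZVP//B3LYP-D3(BJ)/def2-SVP in the gas phase. The step itself has a -43.8 kcal/mol reaction energy in electronic energy between the separate, relaxed molecules of the two sides at ωB97X-D/def2-TZVP//B3LYP-D3(BJ)/def2-SVP in the gas phase. From B3LYP-D3(BJ)/def2-SVP to ωB97X-D/def2-TZVP//B3LYP-D3(BJ)/def2-SVP the barrier, counted from the separated molecules, rises by 9.3 kcal/mol; both barriers are in electronic energy in the gas phase.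

The remaining level brings its own functional and its own basis set, and its single point returns a barrier of 17.1 kcal/mol in electronic energy above the separated molecules at M06-2X/6-311+G(d,p)//B3LYP-D3(BJ)/def2-SVP in the gas phase. Between the two sides it has a -44.0 kcal/mol reaction energy in electronic energy between the separate, relaxed molecules of the two sides at M06-2X/6-311+G(d,p)//B3LYP-D3(BJ)/def2-SVP in the gas phase. From B3LYP-D3(BJ)/def2-SVP to M06-2X/6-311+G(d,p)//B3LYP-D3(BJ)/def2-SVP the barrier, counted from the separated molecules, rises by 6.2 kcal/mol; both barriers are in electronic energy in the gas phase.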